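What happens to the bonds in `[CH:8]#[N+:9][S-:2].C[C:3](C)=[CH:5]c1ncco1>>C[C:3]1(C)[CH:8]=[N:9][S:2][C@@H:5]1c1ncco1`, and how high is the barrier of this step?

Start with the bonds. Two new bonds have to be made, C8-C3 and S2-C5, and no bond breaks outright. Two others remain and change order: C3-C5 drops to a single bond, and C8-N9, a triple bond as drawn in the reactant, stands as a double bond in the product.

Now read the two partners. One partner is a chain of three heavy atoms, C8, N9 and S2. C8 carries one hydrogen and is tied to N9 by the triple bond, N9 bears a formal positive charge, and S2 is a terminal atom with a formal negative charge. The other partner is an alkene. Its C3 carries two methyl groups, and its C5 carries one hydrogen and an oxazole ring, attached through the ring carbon that lies between the ring oxygen and the ring nitrogen. None of the bonds of that ring stands among those that change.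

Each end of the chain meets one end of the double bond: C8 goes to C3, the carbon with the two methyl groups, and S2 goes to C5, the carbon with the oxazole ring.

Follow the atoms to the product. A new five-membered ring closes: C3, C8, N9, S2, C5, and back to C3. C3 now has four carbon neighbours: its two methyl groups, C8 and C5. C5 holds S2, C3, its hydrogen and the oxazole ring, and it is a stereocentre as drawn. C8 has its hydrogen and a double bond to N9, N9 is singly bonded to S2, and the formal charges of the chain are gone.

No structure was relaxed in a solvent: each number there rests on single points at the gas-phase geometries and is set against the gas phase; energies are electronic, at B3LYP-D3(BJ)/def2-SVP, the barrier counted from the complex of the two partners; 0.5 kcal/mol or less counts as about the same. For this step the calculation finds a barrier of 16.9 kcal/mol in the gas phase. In acetonitrile the conductor-like model lowers the barrier by 1.3 kcal/mol and SMD lowers it by 1.7 kcal/mol. In toluene the conductor-like model lowers the barrier by 0.6 kcal/mol and SMD lowers it by 0.1 kcal/mol: the second counts as about the same as in the gas phase. Acetonitrile leaves the barrier 0.7 kcal/mol below where toluene leaves it, both in the conductor-like model. The charges are IAO charges. The labelled atoms are C8, N9 and S2 of the chain and C3 and C5 of the alkene: C8-C3 and S2-C5 form at them, C3-C5 drops to a single bond, and C8-N9 is a triple bond in the reactant and a double bond in the product. Signs aside, the labelled atoms bear 0.18 e less charge at the transition state than at the reactant end of the path. In every 100 steps computed alike whose labelled atoms bear over 0.10 e less charge, signs aside, at the transition state, acetonitrile in the conductor-like model lowers the barrier in 30, raises it in 35 and leaves it about the same in 35: this step belongs to the 30 with the lower barrier; in SMD acetonitrile lowers this step's barrier.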